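`CO[Si](OC)(OC)[C:3]([O:4][CH2:6][CH:1]=[CH2:2])=[CH2:9]`

Notes to self on one saddle point and its many barriers. C3 carries the trimethoxysilyl group and is doubly bonded to the methylene end C9. O4 joins C3 to C6, the methylene of an allyl group whose double bond runs from C1 to C2. The reaction as drawn is `CO[Si](OC)(OC)[C:3]([O:4][CH2:6][CH:1]=[CH2:2])=[CH2:9]>>CO[Si](OC)(OC)[C:3](=[O:4])[CH2:9][CH2:2][CH:1]=[CH2:6]`. The step drawn here, read from left to right, is a Claisen-type [3,3]-sigmatropic rearrangement of an allyl vinyl or allyl aryl ether, sulfide or amine. Reading the two sides, C9-C2 forms and O4-C6 breaks. C3-O4 rises to a double bond and C9-C3 drops to a single bond. C6-C1 rises to a double bond and C1-C2 drops to a single bond. The saddle point in the calculation is a chair, with the reacting atoms in a ring of six.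

From the structures one would expect the trimethoxysilyl group on C3 to neither markedly speed nor hinder the step. The forecaster reasoned that silicon was mildly electron-releasing toward C3 and conjugated only weakly with the developing carbonyl. The barrier should resemble that of the parent allyl vinyl ether, perhaps slightly lowered by the polarizable silicon. The forecaster reasoned that the new carbonyl would drive the step. It argued that a carbonyl on silicon would be less stabilized than one on carbon. That should trim the energy released relative to a simple case giving an ordinary ketone or aldehyde. The step should still run downhill.

How high is the step? One convention for everything below: unless the sentence names something else, read every energy as electronic energy at ωB97M-V/def2-TZVP on geometries from B3LYP-D3(BJ)/def2-SVP in the gas phase and every barrier as measured from the reactant at its lowest located minimum. The calculation finds a barrier that comes to 34.0 kcal/mol above the reactant at its lowest located minimum, in electronic energy at ωB97M-V/def2-TZVP//B3LYP-D3(BJ)/def2-SVP in the gas phase. The blind forecast of 29.0 kcal/mol for the barrier in electronic energy above the reactant at its lowest located minimum at ωB97M-V/def2-TZVP//B3LYP-D3(BJ)/def2-SVP in the gas phase lies 5.0 kcal/mol under the calculated value.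

Now walk on through the other kinds of energy. With the zero-point term comes a barrier that comes to 33.1 kcal/mol above the reactant at its lowest located minimum, in electronic energy with zero-point energy at ωB97M-V/def2-TZVP//B3LYP-D3(BJ)/def2-SVP in the gas phase. Enthalpy is next, with a barrier that comes to 32.6 kcal/mol above the reactant at its lowest located minimum, in enthalpy at ωB97M-V/def2-TZVP//B3LYP-D3(BJ)/def2-SVP in the gas phase. The free energy of activation is the difference in Gibbs free energy between the saddle point and the reactant, the quantity that governs the rate of the step. The harmonic treatment has a barrier that comes to 34.1 kcal/mol above the reactant at its lowest located minimum, in free energy (harmonic, 1 atm) at ωB97M-V/def2-TZVP//B3LYP-D3(BJ)/def2-SVP in the gas phase. Treating the low modes after Grimme yields a barrier that comes to 33.8 kcal/mol above the reactant at its lowest located minimum, in free energy (low modes after Grimme, 1 atm) at ωB97M-V/def2-TZVP//B3LYP-D3(BJ)/def2-SVP in the gas phase. For the other standard state, the harmonic treatment has a barrier that comes to 34.1 kcal/mol above the reactant at its lowest located minimum, in free energy (harmonic, 1 M) at ωB97M-V/def2-TZVP//B3LYP-D3(BJ)/def2-SVP in the gas phase, and the Grimme treatment has a barrier that comes to 33.8 kcal/mol above the reactant at its lowest located minimum, in free energy (low modes after Grimme, 1 M) at ωB97M-V/def2-TZVP//B3LYP-D3(BJ)/def2-SVP in the gas phase.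

Turning to the level of theory, keeping the structures of the saddle point and of the minima on both sides as B3LYP-D3(BJ)/def2-SVP gave them, the barrier in electronic energy above the reactant at its lowest located minimum in the gas phase is 27.3 kcal/mol at B3LYP-D3(BJ)/def2-SVP, 34.3 kcal/mol at ωB97X-D/def2-SVP, 34.4 kcal/mol at ωB97X-D/def2-TZVP and 34.0 kcal/mol at ωB97M-V/def2-TZVP. Set against the level behind the geometries, from B3LYP-D3(BJ)/def2-SVP to ωB97X-D/def2-SVP//B3LYP-D3(BJ)/def2-SVP the barrier, counted from the reactant at its lowest located minimum, rises by 7.0 kcal/mol; both barriers are in electronic energy in the gas phase. With the triple-zeta basis, from B3LYP-D3(BJ)/def2-SVP to ωB97X-D/def2-TZVP//B3LYP-D3(BJ)/def2-SVP the barrier, counted from the reactant at its lowest located minimum, rises by 7.1 kcal/mol; both barriers are in electronic energy in the gas phase.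

Where does the step lead? The path closes with a reaction energy that comes to -17.9 kcal/mol between the minima at the two ends of the path, in electronic energy at ωB97M-V/def2-TZVP//B3LYP-D3(BJ)/def2-SVP in the gas phase. The geometry level has a reaction energy that comes to -17.6 kcal/mol between the minima at the two ends of the path, in electronic energy at B3LYP-D3(BJ)/def2-SVP in the gas phase. The calculation also has a reaction energy that comes to -14.2 kcal/mol between the reactant and the product, each at its lowest located minimum, in electronic energy at ωB97M-V/def2-TZVP//B3LYP-D3(BJ)/def2-SVP in the gas phase. The blind forecast of -15.0 kcal/mol for the reaction energy in electronic energy between the reactant and the product, each at its lowest located minimum at ωB97M-V/def2-TZVP//B3LYP-D3(BJ)/def2-SVP in the gas phase lies 0.8 kcal/mol under the calculated value and counts as a hit.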